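`c1n[c:9](C2CC2)[n:6][n:4][cH:3]1.Clc1ccc([C:7]#[CH:8])cc1`

Start with the groups on the reacting atoms, which you can read straight off the drawing: a cyclopropyl ring on C9, a hydrogen on C3, a chlorophenyl group on C7 and a hydrogen on C8: `c1n[c:9](C2CC2)[n:6][n:4][cH:3]1.Clc1ccc([C:7]#[CH:8])cc1>>Clc1ccc(-[c:7]2[cH:3]cn[c:9](C3CC3)[cH:8]2)cc1.[N:6]#[N:4]`.

As drawn, from left to right, this step is a Diels-Alder reaction of a triazine or pyridazine with an alkyne in which dinitrogen leaves in the same kinetic step.

From the saddle point the path followed at this level leads down to the aromatic ring and dinitrogen and passes the bicyclic adduct's geometry without stopping at a minimum.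

What is each molecule? On the left stands a triazine, a six-membered ring of three nitrogens and three carbons. In it N4 and N6 are neighbours, C3 is bonded to N4, and C9 is bonded to N6. The third nitrogen carries no label; it is bonded to C9 and to an unlabelled ring carbon, the neighbour of C3. The partner is an alkyne: C7 and C8 share a triple bond, and the chlorine on the phenyl ring stands para to C7.

Which bonds are new on the product side? C3-C7 forms, and C9-C8 forms. Which are gone? C3-N4 breaks, and N6-C9 breaks.

What do you find on the right? One product is a pyridine, a six-membered ring with one nitrogen. That nitrogen is the unlabelled one of the triazine. C3, C7, C8 and C9 are ring members here, with C7 and C8 coming from the alkyne and C3 and C9 from the triazine. Where do N4 and N6 end up? They make up the other product, dinitrogen, a molecule of two atoms joined by a triple bond.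

The geometries come from B3LYP-D3(BJ)/def2-SVP and stay the same at both levels; the energies are electronic, in the gas phase; each reaction energy is taken between the separate, relaxed molecules of the two sides.

From B3LYP/def2-SVP to B3LYP-D3(BJ)/def2-SVP this step's reaction energy goes from -93.0 kcal/mol to -96.9 kcal/mol: a shift of -3.9 kcal/mol.

For this class (156 counted steps), the shift has a median of -3.9 kcal/mol, eight of ten from -5.6 kcal/mol to -2.8 kcal/mol; this step, one of those counted, lies inside that span.

For a further step in this class, its reaction energy at B3LYP/def2-SVP less 3.9 kcal/mol stands for the one at B3LYP-D3(BJ)/def2-SVP, usually to within 1.7 kcal/mol, as far as that span reaches from the median; the margin is on the shift between the two levels alone, not on how accurate either level is.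

On this step -93.0 kcal/mol less 3.9 kcal/mol gives -96.9 kcal/mol, which is the value computed at B3LYP-D3(BJ)/def2-SVP to the tenth.

How often such an estimate holds was counted on some computed cases of the class; for further cases it may hold less often.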